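The ring of atoms in which the bonds change is the ring drawn on the left of `O=[S@:8]1[CH2:4][C:2](c2cccc(C(F)(F)F)c2)=[CH:3][CH2:6][O:9]1>>O=[S:8]=[O:9].FC(F)(F)c1cccc([C:2](=[CH2:4])[CH:3]=[CH2:6])c1`. Going round it from the sulfur, the atoms run S8, C4, C2, C3, C6, O9 and back to S8, six ring atoms as drawn. On the right stand two molecules, sulfur dioxide `O=S=O` and the diene `C=CC(=C)c1cccc(C(F)(F)F)c1`. As drawn, from left to right, this step is a retro-hetero-Diels-Alder loss of sulfur dioxide from a sultine to a diene.

Take the sultine `O=[S@:8]1[CH2:4][C:2](c2cccc(C(F)(F)F)c2)=[CH:3][CH2:6][O:9]1` atom by atom. S8 holds a doubly bonded oxygen outside the ring, and it is tied to C4 on one side and to O9 on the other. The drawing gives S8 a defined configuration; in sulfur dioxide that stereocentre is gone. C4 is a methylene group between S8 and C2. C2 is the ring carbon that carries the aryl group, a phenyl ring with a trifluoromethyl group meta to the point where C2 is attached. C2 is double-bonded to C3, which carries one hydrogen. C6 is a second methylene group, lying between C3 and O9. O9 is the ring oxygen, joining C6 to S8. The aryl group is the one substituent on the carbon chain: C3, C4 and C6 carry hydrogens alone.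

Now the bonds. Two bonds break, C4-S8 and C6-O9. No new link closes between atoms that stand apart in the sultine; each of the remaining changes is a change of order in a link already drawn. C4-C2 rises to a double bond, and C3-C6 rises to a double bond. C2-C3 drops to a single bond. O9-S8 rises to a double bond, so the sulfur leaves carrying two doubly bonded oxygens. On the right of the arrow, C4 and C6 are the two methylene ends of the diene, and the aryl group stays on C2, an inner carbon of the diene, next to C3. At the saddle point the reacting atoms form a ring of six atoms, and its shape is endo.

Counted from the minimum at the reactant end of the path, the energies are electronic, at B3LYP-D3(BJ)/def2-SVP in the gas phase; how far a bond has come is measured by the share made of its change in Wiberg bond order from end to end of the path. 18.9 kcal/mol is the barrier, +9.6 kcal/mol the reaction energy. The saddle point has C4-S8 at 2.22 Å (bond order 0.44) and C6-O9 at 2.01 Å (bond order 0.37). The 63 steps of its class, computed alike, have a median of 56% for how far the two breaking bonds have come at the saddle point, and eight of ten lie between 52% and 57%; here it is 58% on the mean: this step lies at the upper edge of that span, within a point of its end. Up to a reaction energy of +7.4 kcal/mol, their median, these steps make up the less uphill half, with saddle points at a median of 54%; the other half at 56%: in this class the bonds have come less far at the saddle points of the less uphill steps; this step is of the more uphill half. Three classes computed alike, in the order of their median reaction energies, each with that median and with the median of how far the bonds have come at its saddle points: a 1,3-dipolar cycloaddition of a nitrile sulfide to an alkyne, 357 steps: -75.0 kcal/mol, 18%; a retro-Diels-Alder loss of dinitrogen from a 3,6-dihydropyridazine to a diene, 327 steps: -31.5 kcal/mol, 39%; this step's class, 63 steps: +7.4 kcal/mol, 56%. Eight of ten or more of the steps of this step's class keep within 4 points of its median; allow for as much on a next step of the class; less far the less uphill that next step is.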